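`CC(=O)OC[CH2:1][S:6][S@:4](C(C)(C)C)=[O:2]`

The ring where the bonds change, at the saddle point, holds five reacting atoms: H1, C1, S6, S4 and O2. Here is the step as drawn, with those atoms labelled, apart from the hydrogen: `CC(=O)OC[CH2:1][S:6][S@:4](C(C)(C)C)=[O:2]>>CC(=O)OC[CH:1]=[S:6].CC(C)(C)[S:4][OH:2]`. Reading the left side along the chain: the ester group hangs on a two-carbon chain, and C1 is the carbon at its end, carrying H1 and S6. S6 is bonded to S4, and S4 carries O2 and a tert-butyl group. On the right stand two molecules. One is the ester again, now ending in C1 doubly bonded to S6. The other keeps the tert-butyl group on S4, with O2 on S4 and the former H1 on O2. So H1 has to leave C1 and land on O2: H1-C1 breaks, H1-O2 forms, and S6-S4 breaks. C1-S6 rises to a double bond, and S4-O2 drops to a single bond.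

As drawn, from left to right, this step is a syn elimination of a thiosulfinate over five centres, giving a thiocarbonyl compound and a sulfenic acid.

The saddle point and the minima on both sides were optimised at B3LYP-D3(BJ)/def2-SVP. Every other level here is a single point on those structures. Open questions for my notes: how high is the barrier of this step? How far does that number differ from one level to the next? What does the energy between the two sides come to at each level?

For bookkeeping, unless something else is named, barriers are counted from the reactant at its lowest located minimum and given in electronic energy, in the gas phase, at B3LYP-D3(BJ)/def2-SVP.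

Shifts come first, each one counted from the geometry's own level. For the first of the four single points, with B3LYP-D3(BJ)/def2-SVP as the reference, B3LYP/6-31G(d)//B3LYP-D3(BJ)/def2-SVP gives a barrier, counted from the reactant at its lowest located minimum, that is 1.9 kcal/mol higher, in electronic energy in the gas phase. For the second, with B3LYP-D3(BJ)/def2-SVP as the reference, M06-2X/6-311+G(d,p)//B3LYP-D3(BJ)/def2-SVP gives a barrier, counted from the reactant at its lowest located minimum, that is 2.3 kcal/mol higher, in electronic energy in the gas phase. Third, with B3LYP-D3(BJ)/def2-SVP as the reference, PBE0-D3(BJ)/def2-TZVP//B3LYP-D3(BJ)/def2-SVP gives a barrier, counted from the reactant at its lowest located minimum, that is 6.0 kcal/mol higher, in electronic energy in the gas phase. And for the fourth, with B3LYP-D3(BJ)/def2-SVP as the reference, ωB97X-D/6-311+G(d,p)//B3LYP-D3(BJ)/def2-SVP gives a barrier, counted from the reactant at its lowest located minimum, that is 4.6 kcal/mol higher, in electronic energy in the gas phase.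

Now the barriers themselves, in that same order, with the geometry's own level at the head. Level after level on the same structures (the saddle point and the minima on both sides, from B3LYP-D3(BJ)/def2-SVP), the barrier in electronic energy above the reactant at its lowest located minimum in the gas phase reads 18.9 kcal/mol at B3LYP-D3(BJ)/def2-SVP, 20.8 kcal/mol at B3LYP/6-31G(d), 21.2 kcal/mol at M06-2X/6-311+G(d,p), 24.9 kcal/mol at PBE0-D3(BJ)/def2-TZVP and 23.5 kcal/mol at ωB97X-D/6-311+G(d,p).

Now the energy between the two sides of the drawn equation, taking the levels in that order once again. The geometry's own level has a reaction energy that comes to 23.1 kcal/mol in electronic energy between the separate, relaxed molecules of the two sides at B3LYP-D3(BJ)/def2-SVP in the gas phase. The first single point has a reaction energy that comes to 14.5 kcal/mol in electronic energy between the separate, relaxed molecules of the two sides at B3LYP/6-31G(d)//B3LYP-D3(BJ)/def2-SVP in the gas phase, and the second has a reaction energy that comes to 15.0 kcal/mol in electronic energy between the separate, relaxed molecules of the two sides at M06-2X/6-311+G(d,p)//B3LYP-D3(BJ)/def2-SVP in the gas phase. The third has a reaction energy that comes to 30.8 kcal/mol in electronic energy between the separate, relaxed molecules of the two sides at PBE0-D3(BJ)/def2-TZVP//B3LYP-D3(BJ)/def2-SVP in the gas phase. The fourth has a reaction energy that comes to 16.3 kcal/mol in electronic energy between the separate, relaxed molecules of the two sides at ωB97X-D/6-311+G(d,p)//B3LYP-D3(BJ)/def2-SVP in the gas phase. Outside that comparison, ωB97M-V/def2-TZVP, which benchmarks usually find more accurate, gives this step a barrier of 27.5 kcal/mol and a reaction energy of +24.3 kcal/mol on the same geometries.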